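Question: for the step `Fc1ccccc1[C:8]#[N+:9][CH2-:7].Fc1cc(F)cc([C:4]#[N:3])c1>>Fc1cc(F)cc([C:4]2=[N:3][CH2:7][N:9]=[C:8]2c2ccccc2F)c1`, how high is the barrier at the saddle point, and how far does that number differ from level to level?

Two bonds have to form, C8-C4 and C7-N3, and the drawing shows none broken outright. C7 is the methylene end of the first reactant and bonds to N3 of the cyano group, while C8, which carries the fluorophenyl ring, bonds to C4, which carries the difluorophenyl ring. C4-N3 and C8-N9 are each drawn triple on the left and double on the right. The atoms C4, N3, C7, N9 and C8 make up the five-membered ring of the product. As drawn, from left to right, this step is a 1,3-dipolar cycloaddition of a nitrile ylide to a cyano group.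

The saddle point and the minima on both sides were optimised at B3LYP-D3(BJ)/def2-SVP, and each further level is a single-point energy on those structures. How high does the saddle point stand at each level, and what reaction energy belongs to it? How large is the shift of each barrier against the level of the optimisation?

Here the level is B3LYP-D3(BJ)/def2-SVP in the gas phase, energies are told in electronic energy and a barrier is measured from the separated molecules, save where something else is named. The calculation finds a barrier that comes to 3.0 kcal/mol in electronic energy above the separated molecules at B3LYP-D3(BJ)/def2-SVP in the gas phase. For the whole step it gives a -63.2 kcal/mol reaction energy in electronic energy between the separate, relaxed molecules of the two sides at B3LYP-D3(BJ)/def2-SVP in the gas phase.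

A change of functional and basis set comes next. Computed on those structures, the step has a barrier that comes to 6.1 kcal/mol in electronic energy above the separated molecules at M06-2X/6-311+G(d,p)//B3LYP-D3(BJ)/def2-SVP in the gas phase. Its balance from one side to the other comes out as a -64.7 kcal/mol reaction energy in electronic energy between the separate, relaxed molecules of the two sides at M06-2X/6-311+G(d,p)//B3LYP-D3(BJ)/def2-SVP in the gas phase. Set against B3LYP-D3(BJ)/def2-SVP, M06-2X/6-311+G(d,p)//B3LYP-D3(BJ)/def2-SVP raises the barrier, counted from the separated molecules, by 3.1 kcal/mol; both barriers are in electronic energy in the gas phase.

Then comes a change of basis set alone. The saddle point now carries a barrier that comes to 7.8 kcal/mol in electronic energy above the separated molecules at M06-2X/def2-TZVP//B3LYP-D3(BJ)/def2-SVP in the gas phase. The balance of the step is a -62.4 kcal/mol reaction energy in electronic energy between the separate, relaxed molecules of the two sides at M06-2X/def2-TZVP//B3LYP-D3(BJ)/def2-SVP in the gas phase. Set against B3LYP-D3(BJ)/def2-SVP, M06-2X/def2-TZVP//B3LYP-D3(BJ)/def2-SVP raises the barrier, counted from the separated molecules, by 4.8 kcal/mol; both barriers are in electronic energy in the gas phase.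

Another functional follows on that basis set. Here the computed step has a barrier that comes to 6.4 kcal/mol in electronic energy above the separated molecules at ωB97M-V/def2-TZVP//B3LYP-D3(BJ)/def2-SVP in the gas phase. Its balance appears as a -67.1 kcal/mol reaction energy in electronic energy between the separate, relaxed molecules of the two sides at ωB97M-V/def2-TZVP//B3LYP-D3(BJ)/def2-SVP in the gas phase. Set against B3LYP-D3(BJ)/def2-SVP, ωB97M-V/def2-TZVP//B3LYP-D3(BJ)/def2-SVP raises the barrier, counted from the separated molecules, by 3.4 kcal/mol; both barriers are in electronic energy in the gas phase.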